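In `Fc1ccccc1[C:2]#[N+:1][O-:3]`, C2 carries a phenyl ring with a fluorine on the ring carbon next to the point of attachment. C2 is triply bonded to N1, N1 bears a formal positive charge and O3 a formal negative one. In `C[C:8]#[CH:5]`, C8 carries a methyl group and C5 carries a hydrogen, with a triple bond between these two carbons. The whole step reads `Fc1ccccc1[C:2]#[N+:1][O-:3].C[C:8]#[CH:5]>>C[c:8]1[c:2](-c2ccccc2F)[n:1][o:3][cH:5]1`.

As drawn, from left to right, this step is a 1,3-dipolar cycloaddition of a nitrile oxide to an alkyne.

The new bonds are C2-C8 and O3-C5. The carbon with the methyl group thus ends up joined to the carbon with the fluorinated phenyl ring, and the carbon with the hydrogen ends up joined to oxygen. A ring of five atoms closes in `Cc1conc1-c1ccccc1F`.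

Between the two ends of this step lies a saddle point. How high is it, in which kind of energy, and from which starting point is the height counted?

An answer needs a convention, and one serves from here on: unless the sentence names something else, read every energy as electronic energy at ωB97M-V/def2-TZVP on geometries from B3LYP-D3(BJ)/def2-SVP in the gas phase and every barrier as measured from the separated molecules. Under that convention the step faces a barrier of 16.6 kcal/mol in electronic energy above the separated molecules at ωB97M-V/def2-TZVP//B3LYP-D3(BJ)/def2-SVP in the gas phase.

What becomes of that height as the bare electronic energy gives way to other kinds of energy? Zero-point energy is the opening move, and with it the step faces a barrier of 17.5 kcal/mol in electronic energy with zero-point energy above the separated molecules at ωB97M-V/def2-TZVP//B3LYP-D3(BJ)/def2-SVP in the gas phase. Enthalpy comes next, with a barrier of 16.9 kcal/mol in enthalpy above the separated molecules at ωB97M-V/def2-TZVP//B3LYP-D3(BJ)/def2-SVP in the gas phase.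

The activation quantity that enters the rate constant of a step is the gap between the transition state and the reactants in their standard state at a given temperature, thermal terms included. The harmonic treatment of the vibrations yields a barrier of 28.9 kcal/mol in free energy (harmonic, 1 atm) above the separated molecules at ωB97M-V/def2-TZVP//B3LYP-D3(BJ)/def2-SVP in the gas phase. Handling the low modes after Grimme yields a barrier of 29.3 kcal/mol in free energy (low modes after Grimme, 1 atm) above the separated molecules at ωB97M-V/def2-TZVP//B3LYP-D3(BJ)/def2-SVP in the gas phase. A change of standard state leaves the two treatments at a barrier of 27.1 kcal/mol in free energy (harmonic, 1 M) above the separated molecules at ωB97M-V/def2-TZVP//B3LYP-D3(BJ)/def2-SVP in the gas phase and a barrier of 27.4 kcal/mol in free energy (low modes after Grimme, 1 M) above the separated molecules at ωB97M-V/def2-TZVP//B3LYP-D3(BJ)/def2-SVP in the gas phase.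

From where is the climb counted? The two partners can also meet in a complex, and that minimum at the reactant end of the path is a starting point of its own. Counted from there, the step faces a barrier of 20.2 kcal/mol in electronic energy above the complex of the two partners at ωB97M-V/def2-TZVP//B3LYP-D3(BJ)/def2-SVP in the gas phase. The same starting point also carries a barrier of 22.1 kcal/mol in free energy (low modes after Grimme, 1 atm) above the complex of the two partners at ωB97M-V/def2-TZVP//B3LYP-D3(BJ)/def2-SVP in the gas phase. Counted from the complex of the two partners the barrier in electronic energy at B3LYP-D3(BJ)/def2-SVP in the gas phase is 5.3 kcal/mol higher than counted from the separated molecules. One caution: in a basis of this size each partner borrows the other's basis functions once the two are close, which lowers the complex and the transition state by a few kcal/mol against the separated molecules (basis-set superposition).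

Where does the step lead? The step shows a reaction energy that comes to -73.0 kcal/mol in electronic energy between the minima at the two ends of the path at B3LYP-D3(BJ)/def2-SVP in the gas phase. The path also shows a reaction energy that comes to -78.4 kcal/mol in electronic energy between the minima at the two ends of the path at ωB97M-V/def2-TZVP//B3LYP-D3(BJ)/def2-SVP in the gas phase.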